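`CC(=O)OCc1cc[c:1]([O:7][C:3](C)=[S:6])cc1`

Notes to self on this one, for later. Starting with the reacting atoms as drawn: ring carbon C1 carries oxygen O7, O7 carries carbon C3, and C3 carries a methyl group and a doubly bonded sulfur, S6. C1 belongs to a benzene ring, its two ring neighbours each bear a hydrogen, and the ring carbon para to it bears a methylene group capped by an acetate ester.

The reaction as drawn: `CC(=O)OCc1cc[c:1]([O:7][C:3](C)=[S:6])cc1>>CC(=O)OCc1cc[c:1]([S:6][C:3](C)=[O:7])cc1`.

As drawn, from left to right, this step is a 1,3 shift of an aryl group from oxygen to sulfur in O-aryl thiono compounds.

Left side: a para-disubstituted benzene whose ring is bound through oxygen to a thioacetyl group, an ester with sulfur in the place of the carbonyl oxygen. That molecule holds one carbonyl group, the acetate's, beside the thiocarbonyl at C3.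

Right side: the same kind of para-disubstituted benzene, now a thioester. C1 carries S6, S6 carries C3, and C3 carries the methyl group and a doubly bonded oxygen, O7. This molecule holds two carbonyl groups, the acetate's and the one at C3.

The new bond on the product side is C1-S6, and the bond that is gone is C1-O7. Within the thioacetyl unit, C3-S6 drops to a single bond and O7-C3 rises to a double bond. The ring carbon C1 has sulfur as its outside partner on the right and oxygen on the left, and C3 has no hydrogen on either side.

By reaction energy is meant the difference between the reactant and the product, each at its lowest located minimum; all energies are electronic energies in the gas phase; the geometries come from B3LYP-D3(BJ)/def2-SVP and stay the same at both levels. At B3LYP-D3(BJ)/def2-SVP this step's reaction energy is -10.9 kcal/mol; at B3LYP-D3(BJ)/def2-TZVP it is -13.3 kcal/mol, a shift of -2.4 kcal/mol. Within the class, over 253 counted steps, the same change of level shifts the reaction energy by -2.4 kcal/mol in the median, by -2.9 kcal/mol to -2.2 kcal/mol in eight of ten; among those counted, this step lies inside that span. Given a further step of the class, the reaction energy at B3LYP-D3(BJ)/def2-TZVP is estimated as the one at B3LYP-D3(BJ)/def2-SVP less 2.4 kcal/mol, usually to within 0.5 kcal/mol, that span's farthest reach from its median; the margin tells how well the one level can stand in for the other in this class, not how accurate either is. Worked on this step, -10.9 kcal/mol less 2.4 kcal/mol makes -13.3 kcal/mol: the value at B3LYP-D3(BJ)/def2-TZVP, to the tenth; without the median shift the two values lie 2.4 kcal/mol apart.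

How often such an estimate holds was counted on some computed cases of the class; for further cases it may hold less often.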